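The step runs as follows: `[Rh+2:1]<-1<-2<-3<-4(<-[n:6]5c(nc(cc5-c5[cH:5]ccs5)-c5oc6c(cccc6)c5)O)([O:3]C(C)=[O:4])<-[cH]5[cH-]1[cH]2[cH]4[cH]35>>[Rh+2:1]1<-2<-3<-4<-5(<-[O:3]=C([OH:4])C)(<-[n:6]6c(O)nc(-c7oc8ccccc8c7)cc6-c6[c:5]1ccs6)<-[cH]1[cH]5[cH-]4[cH]3[cH]12`

A neural network potential named OrbMol v2 gave both geometries and energies.

Begin at the far end of the drawn ligand, at the benzofuran. It is joined, through the carbon beside its oxygen, to a pyrimidine ring. That ring bears a hydroxyl group on the carbon between its ring nitrogens and a thiophene on the carbon beside N6. The thiophene carbon at this junction lies between the sulfur and C5, and C5 carries H5. From N6 the walk reaches Rh1.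

The ligands on Rh1 at the start include cyclopentadienyl and acetate. O3 is the acetate oxygen on Rh1, and O4 is its other oxygen, bonded to carbon alone. At the start C5 is within reach of Rh1, a contact that is not drawn. The complex is a singly charged cation, treated without a counterion.

What happens here is a carbon-hydrogen cleavage at rhodium in which a bound carboxylate takes the hydrogen. By the drawing, Rh1-C5 and H5-O4 form, and C5-H5 breaks. This is one step of the cycle, from a complex taken as formed. Opening the carboxylate chelate comes before this step and is not in the barrier.

The new bond closes a ring through Rh1, N6, a pyrimidine carbon, the thiophene junction carbon and C5. The drawing of the finish keeps acetic acid on Rh1 through O3, with the former H5 on O4.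

How far must C5 travel to reach the metal? At the outset Rh1-C5 is 2.51 Å, at the top 2.21 Å, at the finish 2.02 Å. Where does the hydrogen stand along its path? C5-H5 runs from 1.08 Å at the outset to 1.27 Å at the top. H5-O4 is 1.40 Å at the top and 0.98 Å at the finish. How straight is that path from C5 to O4? At the top the angle C5-H5-O4 comes to 167°. What becomes of the hold of O3 on the metal? At the outset Rh1-O3 is 2.03 Å, at the top 2.06 Å, at the finish 2.14 Å. What bite does the new ring take at Rh1? The angle N6-Rh1-C5 is 78° at the top and 78° at the finish.

OrbMol v2 was fitted to ωB97M-V/def2-TZVPD; a small network taught at that level on similar steps corrected the electronic energies. The electronic energies include no zero-point energy, while a hydrogen moves in this step. Barriers count from the first minimum, as gas-phase electronic energy. The forward step carries an activation barrier of 7.3 kcal/mol. A single initial conformer lies behind the barrier. Counted from the start, the final form is 13.7 kcal/mol lower. The product faces a barrier that comes to 21.0 kcal/mol for the way back.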